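Start with what sits at the reacting atoms in `C=C/[CH:3]=[N+:8](/C)[O-:7].FC(F)(F)[C:9]#[N:2]>>C=C[C@@H:3]1[N:8](C)[O:7][C:9](C(F)(F)F)=[N:2]1`: you see a vinyl group and a hydrogen on C3, a methyl group on N8, and a trifluoromethyl group on C9. The step drawn here, read from left to right, is a 1,3-dipolar cycloaddition of a nitrone to a cyano group. Which atoms carry formal charges? N8 bears the plus and O7 the minus, and C3 is double-bonded to N8. What about the other molecule? Its C9 is triple-bonded to N2, and N2 has no further partner. Which bonds are new? C3-N2 forms, and O7-C9 forms. What does the drawing ask of the existing bonds? C3-N8 drops to a single bond, and N2-C9, triple in the cyano group, stands double in the product. The product carries no formal charges. What ring do you get? You get a five-membered ring that runs C3, N8, O7, C9, N2 and back to C3. In that ring, C3 has four different partners, namely hydrogen, the vinyl carbon, N2 and N8, and you find it drawn as a stereocentre with one configuration.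

Every structure stays as optimised in the gas phase; a solvent model changes the energy alone; the level is B3LYP-D3(BJ)/def2-SVP throughout, and the kind of energy is electronic; as its zero a barrier has the separated molecules. The barrier of this step is 5.5 kcal/mol in the gas phase, 5.9 kcal/mol in a conductor-like polarizable continuum model of toluene, and the shift is +0.4 kcal/mol. Looking at all 56 counted steps of this class, the same change of medium shifts the barrier by +2.2 kcal/mol in the median, and by +0.9 kcal/mol to +3.3 kcal/mol in eight of ten; this step belongs to those counted and lies below that span. Turning to a further step of this class, add 2.2 kcal/mol to its barrier in the gas phase to estimate the one in the conductor-like model of toluene, in most cases within 1.3 kcal/mol, the farthest that the span runs from its median; the margin is as wide as the shift scatters in the class and says nothing of a model's accuracy; at 1.3 kcal/mol the margin is over half of the median's 2.2 kcal/mol: the rule says which way the barrier shifts rather than how far. Worked through for this step, 5.5 kcal/mol plus 2.2 kcal/mol equals 7.7 kcal/mol; the calculation in the conductor-like model of toluene gives 5.9 kcal/mol, and that leaves 1.8 kcal/mol, outside the margin; the barrier in the gas phase, left as it is, lies 0.4 kcal/mol from the value computed in the conductor-like model of toluene: nearer than the rule's estimate.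

How often such an estimate holds was counted on some computed cases of the class; for further cases it may hold less often.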